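The forecaster could see the structures, the bonds that change, the level and the medium, and it could see no number of the calculation. The reaction as drawn is `Br[C:8]#[N+:7][O-:4].CS[C:6](C)=[CH2:2]>>CS[C@@:6]1(C)[O:4][N:7]=[C:8](Br)[CH2:2]1`.

The step drawn here, read from left to right, is a 1,3-dipolar cycloaddition of a nitrile oxide to an alkene.

Partner A is `[O-:4][N+:7]#[C:8]Br`, which bears O4, N7 and C8, and partner B is `[CH2:2]=[C:6](C)SC`, which bears C2 and C6. In partner A the chain runs from O4 through N7 to C8, and C8 carries the bromine. In partner B the double bond joins C2 and C6. C2 is a methylene end, while C6 carries a methyl group and a thiomethyl group. Two bonds form in the step: C8-C2 and O4-C6. C2-C6 drops to a single bond, and C8-N7 drops from a triple to a double bond. The product holds a ring of five atoms.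

How high should the barrier be? The forecaster reasoned that the bromine would lower the orbitals of partner A. It expected partner B, with its sulfur, to be electron-rich, and it expected the two to make a reasonably matched pair. The forecaster thought that the two groups on C6 would make the bond to oxygen harder to form, and it expected the sulfur lone pair to steady the alkene before reaction. The forecaster reasoned from these points to one figure, counted from the complex of the two partners.

What should the forming bonds look like at the top of the climb? The forecaster reasoned that the bond from C8 to the open methylene C2 would be the more developed of the two. It expected the bond from O4 to the substituted C6 to stay behind.

Where on the path should the transition state lie? The forecaster expected a strong release of energy from the two new bonds. It reasoned that the transition state should therefore lie early. It expected both forming bonds to be still long at that point.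

Now the height of the climb. Here the level is ωB97M-V/def2-TZVP//B3LYP-D3(BJ)/def2-SVP in the gas phase, energies are told in electronic energy and a barrier is measured from the complex of the two partners, save where something else is named. The calculation finds a barrier of 13.8 kcal/mol in electronic energy above the complex of the two partners at ωB97M-V/def2-TZVP//B3LYP-D3(BJ)/def2-SVP in the gas phase. The blind forecast of 14.0 kcal/mol for the barrier in electronic energy above the complex of the two partners at ωB97M-V/def2-TZVP//B3LYP-D3(BJ)/def2-SVP in the gas phase proved 0.2 kcal/mol too high, which counts as a hit.

What separates the two ends of the path? The whole step carries a -54.8 kcal/mol reaction energy in electronic energy between the minima at the two ends of the path at ωB97M-V/def2-TZVP//B3LYP-D3(BJ)/def2-SVP in the gas phase.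

Next comes the carbon-carbon bond. The ring closes on a C8-C2 distance of 1.50 Å at the product end of the path. The optimised structure has a C8-C2 distance of 2.23 Å at the transition state. The forecast of 2.15 Å for C8-C2 proved 0.08 Å too short, which counts as a hit.

The carbon-oxygen bond comes next. The finished ring has an O4-C6 distance of 1.45 Å at the product end of the path. The computed structure at the top of the climb has an O4-C6 distance of 2.70 Å at the transition state. The forecast of 2.45 Å for O4-C6 proved 0.25 Å too short.

Does charge pass between the partners on the way up? By bond order is meant the Wiberg bond order in the IAO basis, by charge the IAO charge, at B3LYP-D3(BJ)/def2-SVP. Partner B has given up 0.11 e of charge at the transition state, and partner A has taken up 0.11 e of charge at the transition state. At the carbon end of partner A, the calculation pairs C8 with a charge of -0.16 e at the reactant end of the path with C8 with a charge of -0.12 e at the transition state. Across the gap, C2 with a charge of -0.35 e at the reactant end of the path stands beside C2 with a charge of -0.31 e at the transition state.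

What has become of the bonds that the partners brought along? At the transition state the calculation has a bond order of 2.09 for C8-N7, a bond order of 1.63 for C2-C6 and a bond order of 1.40 for O4-N7.

And the two new bonds, how far have they come? The bond order of C8-C2 at the transition state, 0.27, is larger than that of O4-C6, 0.12. Along the path the bonds change in one stage, and along the path C8-C2 changes before O4-C6. C8-C2 stands at 27% of its change in bond order at the transition state, and O4-C6 stands at 13% of its change in bond order. On average the two forming bonds stand at 20% of their change in bond order. The blind forecast that the transition state would be early holds: the saddle point is early.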